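Start with the drawing, and with the groups on and next to the reacting atoms: `c1cncc(C/[C:4](=[O+:9]/[O-:2])[CH2:8]c2cccnc2)c1>>c1cncc(C/[C:4]([O:9][OH:2])=[CH:8]\c2cccnc2)c1`. As drawn, from left to right, this step is a 1,4-shift of a hydrogen from the syn alkyl group of a carbonyl oxide to its end oxygen.

What is the reactant? It is a carbonyl oxide whose central carbon, C4, carries two methylene groups, each bearing a pyridine ring joined meta to the ring nitrogen. C4 is double-bonded to O9, and O9 is singly bonded to the end oxygen, O2. The drawing puts a formal plus charge on O9 and a formal minus charge on O2.

Which methylene takes part? It is the one labelled C8, with H8 as one of its two hydrogens and a pyridine ring as a further substituent. Count along the chain from C8 through C4 and O9 to O2, and you have four atoms, the four of the shift.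

What is the product? It is a neutral alkene with a hydroperoxy group on C4, and the chain C4, O9, O2 now ends in H8. C8 carries a single hydrogen there.

Which bonds change? H8 passes from C8 to O2: H8-C8 breaks and H8-O2 forms. C8-C4 rises to a double bond, and C4-O9 drops to a single bond. Both formal charges are gone from the product.

The zero of every barrier is the reactant at its lowest located minimum; no structure was relaxed in a solvent model: each such model acts on the gas-phase geometries as they are; all barriers rest on electronic energies from B3LYP-D3(BJ)/def2-SVP. For this step the calculation gives a barrier of 14.3 kcal/mol in the gas phase and of 15.3 kcal/mol in a conductor-like polarizable continuum model of toluene, and the shift is +1.0 kcal/mol. Among the steps counted for the class, 62 in all, the median shift of the barrier is +1.0 kcal/mol; eight of ten lie between +0.5 kcal/mol and +1.6 kcal/mol; this step is one of the counted; it lies within that span. With a further step of the class in view, to get the barrier in the conductor-like model of toluene, add 1.0 kcal/mol to the one in the gas phase; the margin that goes with the estimate is 0.6 kcal/mol (so far does the span reach from its median); that margin is on the change of medium alone; at 0.6 kcal/mol the margin is over half of the median's 1.0 kcal/mol: the rule says which way the barrier shifts rather than how far. Put to this step, the rule gives 14.3 kcal/mol plus 1.0 kcal/mol, or 15.3 kcal/mol: to the tenth the barrier computed in the conductor-like model of toluene; had nothing been added, 1.0 kcal/mol would lie between the two.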